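On seeing `CCC1(N)OO1`, a three-membered ring of one carbon and two oxygens, the forecaster thought of a ring opening. In the drawn reaction `CC[C:6]1(N)[O:7][O:9]1>>CC/[C:6](N)=[O+:7]\[O-:9]` C6 carries an ethyl group and an amino group. C6-O9 breaks, the bond between O7 and O9 stays, and the product `CC/[C:6](N)=[O+:7]\[O-:9]` is drawn with a positive formal charge on O7 and a negative one on O9.

The forecaster reasoned that the separated charges would make the open form the poorer in energy of the two species. It reasoned that this cost would push the barrier up. The amino group was thought to pass its lone pair toward C6 while the ring opens, and the forecaster expected this help to act already at the transition state. The ethyl group, in the forecaster's view, would add a small push of the same kind. The forecaster concluded that both groups should bring the barrier down from that of a ring with no such groups, but that the step should still cost energy overall. The forecaster inferred that the transition state should look like the open form, since an energy-consuming step was thought to have its highest point near its product. It expected the breaking bond to be stretched well past a single bond there. It also expected C6 to be flattening and the remaining carbon-oxygen bond to be tightening at that point.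

The first question for the calculation is the geometry of the breaking bond. The optimised ring has C6-O9 at 1.41 Å at the reactant end of the path. At the saddle point, where the reacting atoms form a ring of three atoms, the structure shows C6-O9 at 2.06 Å at the transition state. The forecast of 1.95 Å for C6-O9 came out 0.11 Å too short, which counts as a hit.

How far have the bonds come at that point? A convention is needed here: the charges are IAO charges and the bond orders are of Wiberg's kind, in the IAO basis, at B3LYP-D3(BJ)/def2-SVP. The breaking bond keeps a C6-O9 bond order of 0.22 at the transition state, and its neighbour in the ring has a C6-O7 bond order of 1.27. In terms of progress, C6-O9 stands at 92% of its change in bond order. As for the course of the opening, along the path the bonds change in one stage. The departing oxygen carries a charge of -0.27 e on O9 at the reactant end of the path and a charge of -0.51 e on O9 at the transition state. For the carbon the computed values are a charge of 0.50 e on C6 at the reactant end of the path and a charge of 0.48 e on C6 at the transition state. On the place of the saddle point along the path: the blind forecast that the transition state would be late holds: the transition state is late.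

What remains is the energy, and its convention comes with it: unless something else is named, an energy here is an electronic energy at ωB97M-V/def2-TZVP on geometries from B3LYP-D3(BJ)/def2-SVP in the gas phase, and a barrier is counted from the minimum at the reactant end of the path. Between ring and open form the calculation finds a reaction energy in electronic energy between the minima at the two ends of the path at ωB97M-V/def2-TZVP//B3LYP-D3(BJ)/def2-SVP in the gas phase that comes to 17.0 kcal/mol. Two other functionals on the same geometries serve as a check. One yields a 26.7 kcal/mol barrier in electronic energy above the minimum at the reactant end of the path at B3LYP-D3(BJ)/def2-SVP in the gas phase. The other yields a 30.2 kcal/mol barrier in electronic energy above the minimum at the reactant end of the path at M06-2X/def2-TZVP//B3LYP-D3(BJ)/def2-SVP in the gas phase. The height of the climb comes out as a 27.8 kcal/mol barrier in electronic energy above the minimum at the reactant end of the path at ωB97M-V/def2-TZVP//B3LYP-D3(BJ)/def2-SVP in the gas phase. Against this value, the blind forecast of 30.0 kcal/mol for the barrier in electronic energy above the minimum at the reactant end of the path at ωB97M-V/def2-TZVP//B3LYP-D3(BJ)/def2-SVP in the gas phase came out 2.2 kcal/mol too high.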